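Start with what is drawn. The azide is `COC(=O)C[N:1]=[N+:2]=[N-:8]`: N1 carries a methylene that leads on to the ester group, and N8 is the open end of the chain of three nitrogens. The first alkene is `C[C:7](C)=[CH2:4]`, with two methyl groups on C7 and a bare methylene end at C4. The second is `C[C:7]([N+](=O)[O-])=[CH2:4]`, where a nitro group stands on C7 in place of one methyl group.

Now put the azide and the first alkene together: `COC(=O)C[N:1]=[N+:2]=[N-:8].C[C:7](C)=[CH2:4]>>COC(=O)C[N:1]1[N:2]=[N:8][CH2:4][C:7]1(C)C`. Two bonds form, N1-C7 and N8-C4, so a ring of five atoms closes. The group that varies therefore sits directly on C7, an atom that takes up a new bond.

What would you forecast from the structures alone? The forecaster reasoned that the filled orbital of the azide at N8 would meet the empty orbital of the alkene. It expected a nitro group on C7 to pull that empty orbital down, and it expected a methyl group to push it up. The forecaster concluded that the nitro member would have the lower barrier, and it guessed the size of the gap as well.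

Energies are given in electronic energy at ωB97M-V/def2-TZVP//B3LYP-D3(BJ)/def2-SVP in the gas phase and a barrier is counted from the separated molecules, unless something else is named. Concerning the direction, the blind forecast that the nitro member would have the lower barrier holds: the barrier in electronic energy above the separated molecules at ωB97M-V/def2-TZVP//B3LYP-D3(BJ)/def2-SVP in the gas phase for the methyl member, 20.2 kcal/mol, is higher than that for the nitro member, 16.8 kcal/mol. The blind forecast of 5.0 kcal/mol for the gap by which the nitro member would lie below the other, both barriers taken in electronic energy above the separated molecules at ωB97M-V/def2-TZVP//B3LYP-D3(BJ)/def2-SVP in the gas phase, came out 1.6 kcal/mol too large, which counts as a hit.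

What does the swap on C7 do to the barrier? In the calculation, the barrier in electronic energy above the separated molecules at ωB97M-V/def2-TZVP//B3LYP-D3(BJ)/def2-SVP in the gas phase of the nitro member lies 3.4 kcal/mol below that of the methyl member. Beside that stands a second pair of barriers: the barrier in electronic energy above the separated molecules at B3LYP-D3(BJ)/def2-SVP in the gas phase for the methyl member, 13.4 kcal/mol, is higher than that for the nitro member, 9.6 kcal/mol.

Now open up the two transition states. Charges are IAO charges and bond orders are Wiberg bond orders in the IAO basis, at B3LYP-D3(BJ)/def2-SVP. Where on the path do they stand? The transition state is early in both members. Look next at the site of the change: the two members are about the same in the mean share of their change in bond order that the two forming bonds have made and the charge on C7, all at the transition state.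

C7 is the partner of N1 in the new ring. The next atom to ask about is N1. At that end, the charge on N1 at the transition state of the methyl member, -0.23 e, is more negative than that at the transition state of the nitro member, -0.19 e. What about the other new bond, N8-C4? On the azide side, the charge on N8 at the transition state of the methyl member, -0.16 e, is more negative than that at the transition state of the nitro member, -0.13 e. On the alkene side, the charge on C4 at the transition state of the nitro member, -0.27 e, is more positive than that at the transition state of the methyl member, -0.30 e.

How evenly do the two new bonds change? The synchronicity at the transition state of the methyl member, 0.88, is larger than that at the transition state of the nitro member, 0.81. And where does the step end? The products are `COC(=O)CN1N=NCC1(C)C` and `COC(=O)CN1N=NC[C@@]1(C)[N+](=O)[O-]`, and the reaction energy in electronic energy between the separate, relaxed molecules of the two sides at ωB97M-V/def2-TZVP//B3LYP-D3(BJ)/def2-SVP in the gas phase for the methyl member, -30.7 kcal/mol, is higher than that for the nitro member, -33.3 kcal/mol.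

And the charge on N1 at the transition state, does it go along with the barrier?

In this pair the lower barrier in electronic energy above the separated molecules at ωB97M-V/def2-TZVP//B3LYP-D3(BJ)/def2-SVP in the gas phase goes with the less negative charge on N1 at the transition state.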